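In `C[CH:1]1[NH:3][O:7][NH:5][CH:6]1C` the ring as drawn has five members: the carbons C1 and C6, the nitrogens N3 and N5, and the oxygen O7. C1 and C6 are joined to each other, and each bears one methyl group and one hydrogen. C1 is bonded to N3 and C6 to N5; each nitrogen carries one hydrogen, and O7 bridges the two nitrogens. The products are the alkene `C/[CH:1]=[CH:6]\C` and the three-atom fragment `[H]/[N:3]=[O+:7]\[NH-:5]`, in which O7 is drawn with a positive formal charge and N5 with a negative one. Reading from one side of the equation to the other, C1-N3 breaks and C6-N5 breaks, while C6-C1 and N3-O7 each rise to a double bond. The nitrogen-oxygen-nitrogen chain leaves in one unit, with both methyl groups remaining on the alkene carbons. At the saddle point the reacting atoms form a ring of five atoms. The saddle point and the minima on both sides of it were optimised at B3LYP-D3(BJ)/def2-SVP; every other level enters as a single point on those geometries.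

How high is the climb from the ring to this saddle point, and how does the answer depend on the level that is named with it? One convention comes before the energies: unless something else is named, an energy here is an electronic energy at B3LYP-D3(BJ)/def2-SVP in the gas phase, and a barrier is counted from the minimum at the reactant end of the path. For the cleavage of the ring the calculation finds a barrier of 66.5 kcal/mol in electronic energy above the minimum at the reactant end of the path at B3LYP-D3(BJ)/def2-SVP in the gas phase. What does the energy between the two ends of the path come to? The computed value is a reaction energy of 63.2 kcal/mol in electronic energy between the minima at the two ends of the path at B3LYP-D3(BJ)/def2-SVP in the gas phase.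

What remains when the dispersion term is left out? The single points yield a barrier of 67.1 kcal/mol in electronic energy above the minimum at the reactant end of the path at B3LYP/def2-SVP//B3LYP-D3(BJ)/def2-SVP in the gas phase. Beside it stands a reaction energy of 61.9 kcal/mol in electronic energy between the minima at the two ends of the path at B3LYP/def2-SVP//B3LYP-D3(BJ)/def2-SVP in the gas phase. As for the correction itself, at B3LYP-D3(BJ)/def2-SVP, in electronic energy, the D3(BJ) dispersion term moves the barrier, counted from the minimum at the reactant end of the path, by 0.7 kcal/mol, which counts as about the same.

The remaining level has another functional and another basis set. Here the step has a barrier of 77.8 kcal/mol in electronic energy above the minimum at the reactant end of the path at M06-2X/def2-TZVP//B3LYP-D3(BJ)/def2-SVP in the gas phase. The same single points give a reaction energy of 73.2 kcal/mol in electronic energy between the minima at the two ends of the path at M06-2X/def2-TZVP//B3LYP-D3(BJ)/def2-SVP in the gas phase. For the barrier, set against B3LYP-D3(BJ)/def2-SVP, M06-2X/def2-TZVP//B3LYP-D3(BJ)/def2-SVP raises the barrier, counted from the minimum at the reactant end of the path, by 11.4 kcal/mol, both in electronic energy in the gas phase.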